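The 4-pyridyl member is drawn as `O=[C:8]1[CH:4]=[CH:2][C@H:1]1c1ccncc1>>O=[C:8]=[CH:4]/[CH:2]=[CH:1]\c1ccncc1`, the trimethylsiloxy member as `C[Si](C)(C)O[C@@H:1]1[CH:2]=[CH:4][C:8]1=O>>C[Si](C)(C)O/[CH:1]=[CH:2]\[CH:4]=[C:8]=O`. Taken from left to right as drawn, the one reaction is an electrocyclic ring opening of a cyclobutenone to a vinylketene and so is the other. Both left-hand sides hold a four-membered carbon ring of C1, C2, C4 and C8, with a carbonyl oxygen on C8, a double bond between C2 and C4, and one hydrogen and the varied group on C1. Both right-hand sides hold an open chain of the same atoms in the sequence C1, C2, C4, C8, with the oxygen at the C8 end. C8-C1 breaks, so the ring is gone. C2-C1 rises to a double bond, and so does C8-C4, which leaves C8 doubly bonded to both C4 and the oxygen. C4-C2 drops to a single bond. The one group changed is the group on C1. In the 4-pyridyl member it is a six-membered ring with one nitrogen, bonded to C1 through the ring carbon opposite that nitrogen. In the trimethylsiloxy member it is an oxygen bonded to C1 and to a silicon bearing three methyl groups. On both sides of each reaction this group sits directly on C1, an atom whose bonds change: on the left-hand side at one end of the bond that breaks, on the right-hand side on the double bond C2-C1.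

Neither the level nor the medium changes: each number is a reaction energy at B3LYP-D3(BJ)/def2-SVP in the gas phase; for both members the reaction energy is taken between the reactant and the product, each at its lowest located minimum, right-hand side less left-hand side; reactants and products keep the structures optimised at B3LYP-D3(BJ)/def2-SVP, where their harmonic frequencies are computed as well; lower means further towards the negative; at 1.0 kcal/mol or less apart, two reaction energies are too close to call; each free energy is that of ideal gases at 1 atm and 298.15 K. For the reaction energy in electronic energy the calculation returns -9.0 kcal/mol for the 4-pyridyl member and -10.7 kcal/mol for the trimethylsiloxy member; the two differ by 1.7 kcal/mol, with the trimethylsiloxy member the lower. In free energy, -9.8 kcal/mol is computed as the reaction energy of the 4-pyridyl member, -12.7 kcal/mol as that of the trimethylsiloxy member: a difference of 2.9 kcal/mol, and the trimethylsiloxy member lies lower. Subtracting the 4-pyridyl member's reaction energy from the trimethylsiloxy member's gives the energy of a formal exchange: the trimethylsiloxy member's reaction forwards, the 4-pyridyl member's backwards. From electronic energy to free energy, -0.8 kcal/mol is the shift of the 4-pyridyl member's reaction energy and -2.0 kcal/mol that of the trimethylsiloxy member's; the difference reads -1.7 kcal/mol in electronic energy and -2.9 kcal/mol in free energy and so changes by 1.2 kcal/mol. For this class the count runs over 275 pairs, which draw on 256 reactions: this change of the kind of energy shifts a reaction energy by 2.0 kcal/mol and the difference within a pair by 0.5 kcal/mol, median sizes; in eight pairs out of ten the difference changes by at most 1.0 kcal/mol; 198 pairs can be ranked in electronic energy, and in free energy the ranking is unchanged in 188, reversed in none and lost, as too close, in 10; this pair is part of that count. For a pair of the class that was not counted, no correction is applied: the difference in electronic energy is taken over in free energy, and eight times out of ten that misses by 1.0 kcal/mol or less; the ranking is kept in 188 of 198 ranked pairs; the 0.5 kcal/mol of a difference compares with 2.0 kcal/mol for a reaction energy on its own: at least double; the 1.0 kcal/mol reflects how the differences scatter, not how accurate the harmonic treatment is. In this pair the difference changes by 1.2 kcal/mol, outside the rule's 1.0 kcal/mol; and the trimethylsiloxy member keeps the lower reaction energy from electronic energy to free energy.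

How often such an estimate holds was counted on some computed cases of the class; for further cases it may hold less often.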